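`Fc1ccc([CH:8]=[O+:1][BH3-:6])cc1`

Let us look at what surrounds the reacting atoms before anything moves. C8 is a carbonyl carbon: it carries one hydrogen and a benzene ring with fluorine para to it. O1 sits between C8 and B6, double-bonded to C8 and formally positive. B6 is formally negative and carries three hydrogens, and H6 is one of them.

We write the step on the board as `Fc1ccc([CH:8]=[O+:1][BH3-:6])cc1>>Fc1ccc([CH2:8][O:1][BH2:6])cc1`. Reading across, H6-C8 forms, B6-H6 breaks and C8-O1 drops to a single bond. As drawn, from left to right, this step is a hydride shift from boron to carbon in the Lewis adduct of a borane and a carbonyl compound.

What does a forecaster make of these drawings? The forecaster reasoned that C8 should carry a large share of positive character, and that the hydrogens on boron should be hydridic. The forecaster expected only modest stretching of the breaking bond and a forming bond that would still be rather long. The forecaster judged that B6-H6 would be further along in bond order than H6-C8. The forecaster reasoned that the hydride should loosen from a soft bond to boron before it is tightly bound to carbon. The forecaster expected a low barrier, since a negatively charged boron should give its hydride away readily.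

Now we go to the saddle point and ask for the two distances. The optimised structure has lengths of 1.97 Å for H6-C8 and 1.26 Å for B6-H6 at the transition state. The two ends of the path give us our yardsticks, B6-H6 at 1.23 Å at the reactant end of the path and H6-C8 at 1.10 Å at the product end of the path. For the forming bond, the blind forecast of 1.50 Å for H6-C8 at the transition state was 0.47 Å too short. The forecast of 1.38 Å for B6-H6 was 0.12 Å too long.

How far has each bond come by the saddle point? The charges are IAO charges and the bond orders are of Wiberg's kind, in the IAO basis, at B3LYP-D3(BJ)/def2-SVP. There we read an H6-C8 bond order of 0.10 at the transition state and a B6-H6 bond order of 0.81. Around O1 the same structure carries a C8-O1 bond order of 1.38 and a B6-O1 bond order of 0.62. H6-C8 stands at 11% of its change in bond order, and B6-H6 stands at 17% of its change in bond order. The two forming and breaking bonds have made 14% of their change in bond order on average. We can now place the saddle point on the path: this is an early transition state. Along the path the bonds change in one stage. The blind forecast that B6-H6 would be further along than H6-C8 at the transition state has the numbers leaning in its favour: they put B6-H6 ahead, though not by enough on every measure for a firm call.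

That leaves the height of the climb and the place where the step lands. Energies are given in electronic energy at B3LYP-D3(BJ)/def2-TZVP//B3LYP-D3(BJ)/def2-SVP in the gas phase, unless something else is named, and a barrier is counted from the minimum at the reactant end of the path. The climb comes out as a barrier of 14.9 kcal/mol in electronic energy above the minimum at the reactant end of the path at B3LYP-D3(BJ)/def2-TZVP//B3LYP-D3(BJ)/def2-SVP in the gas phase. The blind forecast of 7.0 kcal/mol for the barrier in electronic energy above the minimum at the reactant end of the path at B3LYP-D3(BJ)/def2-TZVP//B3LYP-D3(BJ)/def2-SVP in the gas phase was 7.9 kcal/mol too low.

What does a surrounding medium do to the climb? Going from the gas phase to the SMD (solvation model based on density) continuum model of acetonitrile at B3LYP-D3(BJ)/def2-SVP, in electronic energy, raises the barrier, counted from the reactant at its lowest located minimum, by 3.7 kcal/mol. Back in the isolated adduct, the path closes with a -29.8 kcal/mol reaction energy in electronic energy between the minima at the two ends of the path at B3LYP-D3(BJ)/def2-TZVP//B3LYP-D3(BJ)/def2-SVP in the gas phase.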